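A first look at the drawing: `O=C(NCc1c(Cl)cccc1)c1cc([c:3]c(c1O)OC[CH:8]=[CH2:5])C(C)(C)NC(OCc1ccccc1)=O>>[c:3]12c(c(c(cc1C(NC(=O)OCc1ccccc1)(C)C)C(NCc1c(Cl)cccc1)=O)O)OC[CH:8][CH2:5]2`. C3 is a ring carbon with no hydrogen, and it bears the unpaired electron. On one side of it sits the ring carbon with the allyl ether oxygen. On the other sits the ring carbon with the tertiary carbon, which holds two methyl groups and the carbamate nitrogen. C5 is the terminal methylene of the allyl group and C8 is its inner carbon. The drawing shows a closure of a six-membered ring by an aryl radical onto an allyl group. One bond forms, C5-C3, and C5-C8 becomes single.

The forecaster reasoned that an aryl radical would be very reactive because its unpaired electron would sit in an in-plane orbital with high s character. Such a radical should add to the terminal carbon easily, with a long forming bond at the transition state. The short tether should add a cost, since the allyl chain would have to rotate and bring C5 over the radical lobe. The forecaster concluded that the tether would also shorten the forming bond slightly.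

The allyl double bond gives a C5-C8 separation of 1.32 Å at the start of the path. The calculated saddle geometry has C5-C3 measuring 2.31 Å in the transition structure, with a C5-C8 distance of 1.35 Å in the transition structure. The guess of 2.30 Å for C5-C3 came out 0.01 Å too short. The new ring carries C5-C3 of length 1.52 Å at the product end, with C5-C8 measuring 1.49 Å at the path's end.

How high is the climb? Values are gas-phase electronic energy, counted from the minimum at the start of the path. A neural network potential named OrbMol v2 produced the geometries and energies. The step needs a barrier of 5.9 kcal/mol. The blind guess of 8.0 kcal/mol for the barrier was 2.1 kcal/mol too high. The balance of the step is a reaction energy of -34.3 kcal/mol, from one end of the path to the other. The barrier comes from one initial conformer. The potential aims to copy ωB97M-V with def2-TZVPD.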